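`COc1ccccc1[C:2]#[C:3][CH2:8][O:5][C:7](C)=[CH2:1]`

Start with what sits around the reacting atoms. C2 bears the ortho-methoxyphenyl ring and is triply bonded to C3. C3 is joined to the methylene carbon C8, and C8 is bound to the ether oxygen O5. O5 sits on C7, which carries a methyl group and a double bond to the terminal methylene carbon C1. The step as drawn is `COc1ccccc1[C:2]#[C:3][CH2:8][O:5][C:7](C)=[CH2:1]>>COc1ccccc1[C:2]([CH2:1][C:7](C)=[O:5])=[C:3]=[CH2:8]`.

As drawn, from left to right, this step is a propargyl Claisen-type [3,3]-sigmatropic rearrangement to an allene.

C1-C2 forms and O5-C8 breaks. In the drawn product C7-O5 rises to a double bond, C1-C7 drops to a single bond and C8-C3 rises to a double bond. C3-C2, triple in the reactant, is a double bond there. The atoms C1, C7, O5, C8, C3 and C2 make up the ring of six atoms at the transition state.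

What should the path look like from these structures? The forecaster reasoned that the shift would pass through a single cyclic transition state. It expected no intermediate, so the path would run in one stage.

How high might the barrier be? The forecaster reasoned that the methyl group on C7 would stabilize the developing carbonyl and lower the barrier somewhat. The aryl group on C2 should help to delocalize the character that would build on C2 and C3. The forecaster argued that turning the alkyne into an allene would cost energy in return.

Which bond should move ahead? The forecaster reasoned that the carbon-oxygen bond would be the weaker of the two. It expected the aryl group to stabilize charge at C2 and C3 as C8 detached. It concluded that O5-C8 would change before C1-C2. The forecaster judged that a transition state of this type would sit near the centre.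

For the path itself, unless the sentence names something else, read every energy as electronic energy at B3LYP-D3(BJ)/def2-SVP in the gas phase and every barrier as measured from the minimum at the reactant end of the path. Charges are IAO charges and bond orders are Wiberg bond orders in the IAO basis.

Where does the transition state lie? The transition state lies at 39% of the stretch of the path in which the bonds change. At that point C1-C2 and O5-C8 are the bonds to look at: 39% of the way along the stretch of the path in which the bonds change, the electronic energy at B3LYP-D3(BJ)/def2-SVP in the gas phase lies 24.7 kcal/mol above the minimum at the reactant end of the path; C1-C2 measures 2.25 Å (bond order 0.30), O5-C8 measures 1.86 Å (0.47).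

How far have the bonds come there? The blind forecast that the transition state would be central holds: judged by how far the bond changes have come at the transition state, 41% on average (under 40% early, over 60% late), the transition state is central; the per cent of the stretch says where it lies on the way, which is another measure.

Do O5-C8 and C1-C2 change together or one after the other? The blind forecast that O5-C8 would change before C1-C2 along the path has the numbers leaning in its favour: they put O5-C8 ahead, though not by enough on every measure for a firm call. Taking each bond on its own, O5-C8 reaches half of its change at 39% of the stretch of the path in which the bonds change, and C1-C2 reaches half of its change at 53% of that stretch.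

As for the shape of the path, the blind forecast that the path would run in one stage holds: along the path the bonds change in one stage.

How high is the barrier? The calculation gives a 29.2 kcal/mol barrier above the minimum at the reactant end of the path, in electronic energy at ωB97M-V/def2-TZVP//B3LYP-D3(BJ)/def2-SVP in the gas phase. The path's own profile has a 24.7 kcal/mol barrier above the minimum at the reactant end of the path, in electronic energy at B3LYP-D3(BJ)/def2-SVP in the gas phase. The blind forecast of 28.0 kcal/mol for the barrier in electronic energy above the minimum at the reactant end of the path at B3LYP-D3(BJ)/def2-SVP in the gas phase came out 3.3 kcal/mol too high.

Then look again at C1-C2 and O5-C8: 97% of the way along the stretch of the path in which the bonds change, the electronic energy at B3LYP-D3(BJ)/def2-SVP in the gas phase lies 5.2 kcal/mol below the minimum at the reactant end of the path; C1-C2 measures 1.60 Å (bond order 0.90), O5-C8 measures 2.39 Å (0.04).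

The point at 97% of that stretch is not the path's end: its energy stands 18.2 kcal/mol above the minimum at the product end of the path. The step has a reaction energy that comes to -23.4 kcal/mol between the minima at the two ends of the path, in electronic energy at B3LYP-D3(BJ)/def2-SVP in the gas phase.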